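The bonds that change carry their atom labels in the reaction `C[CH:5]=[O:3].C[C:7](C)=[CH2:8]>>C[CH:5]1[O:3][CH2:8][C:7]1(C)C`. The steps of one class all share one pattern of changing bonds between the same elements; in this step a carbon-carbon bond forms, a carbon-oxygen bond forms, a carbon-carbon double bond becomes a single bond and a carbon-oxygen double bond becomes a single bond; the members are steps that start from two molecules, taken from a public data set and computed anew. The sorting looks at the changing bonds and at which of them share an atom, at nothing beyond in the molecules; the members hold up to 10 non-hydrogen atoms. One molecule is acetaldehyde: C5 carries a methyl group and one hydrogen and is double-bonded to O3, the carbonyl oxygen. The other is isobutene: C7 carries two methyl groups and is double-bonded to C8, a methylene end with two hydrogens. C7-C5 forms as a new carbon-carbon bond between the alkene carbon with the methyl groups and the aldehyde carbon. C8-O3 forms as a new carbon-oxygen bond between the methylene end and the carbonyl oxygen. C7-C8 drops to a single bond, and C5-O3 drops to a single bond. At the saddle point the reacting atoms C5, O3, C8 and C7 form a ring of four atoms. The product holds a new saturated ring with one oxygen atom in it: C5 now bears its methyl group, its hydrogen, O3 and C7; C7 bears its two methyl groups, C5 and C8; C8 bears its two hydrogens, C7 and O3. Both barriers count from the separated molecules, at B3LYP-D3(BJ)/def2-SVP, with geometries and harmonic frequencies of that level, as ideal gases at 298.15 K and 1 atm each; in this class two molecules meet at the saddle point. Zero-point energy, thermal enthalpy and entropy all change on the way up; the first two changes, and minus the temperature times the third, make the electronic barrier a free energy of activation. This step has an electronic barrier of 58.9 kcal/mol; in free energy it stands at 71.9 kcal/mol: a correction of +13.0 kcal/mol. By itself the entropy term is +12.7 kcal/mol: two molecules that moved freely are one unit at the saddle point, and that motion is now vibration. Counted over 181 of the class's steps, the correction has a median of +13.7 kcal/mol; the middle four fifths reach from +12.1 kcal/mol to +15.3 kcal/mol; the step told here lies inside that range. Adding 13.7 kcal/mol to the electronic barrier of each of these steps gave the one in free energy to within 1.6 kcal/mol in at least four cases in five: the margin to keep. For this step the sum is 72.6 kcal/mol, the computed barrier 71.9 kcal/mol: a gap of 0.7 kcal/mol, inside the margin.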